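The forecaster could see the structures and the bonds that change. It could see no number of the calculation. I begin with the same drawing: `c12C=C[C@](Oc2c(cc(c1O)C(=O)/C=C/c1[c:7](O)[cH:6][cH:4]cc1O)O)(C)CC[C@H](C(C)=C)O.F[C:1](F)F>>C1=[CH:4][C@@H:6]([C:1](F)(F)F)[C:7](C(=C1O)/C=C/C(=O)c1c(c2c(O[C@](C=C2)(CC[C@H](C(=C)C)O)C)c(c1)O)O)O`.

What happens here is an attack of a small carbon radical at a ring carbon of a six-membered aromatic ring.

I read the drawing myself. C1 is the carbon of the trifluoromethyl radical, with its three fluorine atoms. C6 is a ring carbon that bears a hydrogen, and it lies between C4 and C7. C7 bears a hydroxyl group. C6-C1 forms, and no bond breaks. In the reactant, C7-C6 and C6-C4 are bonds of the aromatic ring. In the product, both are drawn as single bonds, and C7 is drawn as the radical carbon.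

Now the forecast. The forecaster pictured an electrophilic radical meeting a ring carbon with one hydroxyl group ortho and another para. It reasoned that both oxygen lone pairs should raise the electron density at C6. It expected polar charge transfer to stabilise the transition state. It argued that the two hydroxyl groups should bring the barrier under the one for addition to plain benzene. It judged that the new carbon-carbon bond should repay the ring's lost stabilisation. It concluded that the transition state should come early. It expected the forming C6-C1 bond to stay long there.

I turn to the calculation. The scale is gas-phase electronic energy, from the isolated molecules. The neural network potential OrbMol v2 gave both geometries and energies.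

First the height. This addition has a barrier of 2.9 kcal/mol. The blind forecast of 2.5 kcal/mol for the barrier lies 0.4 kcal/mol under the calculated value. The path was followed from a single starting conformer.

Now the energy of the step as a whole. The two sides stand at a reaction energy of -22.5 kcal/mol, between the isolated, relaxed molecules of both sides.

Now the ring. I want both ring bonds at C6 in each picture. The computation shows C7-C6 of length 1.39 Å at the reactant end of the path and C6-C4 at 1.39 Å in the path's first minimum. Next come C7-C6 at 1.41 Å at the transition state and C6-C4 at 1.41 Å in the transition structure. Then come C7-C6 at 1.50 Å at the path's end and C6-C4 at 1.50 Å in the path's last minimum.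

The new bond is what I check now. I set C6-C1 at 1.53 Å at the end of the path beside C6-C1 at 2.19 Å at the saddle point. The guess of 2.33 Å for C6-C1 is 0.14 Å longer than the calculated value. The potential stands in for ωB97M-V/def2-TZVPD. The energy of the separated reactants was raised by four tenths of a kcal/mol, a correction fitted to DFT on like steps.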